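`C/[N+:1]([CH2-:9])=[CH:4]/[C:8](C)=O.C/[CH:5]=[N:2]/C`

One group is changed: the substituent on C4 of the dipole, an acetyl group in `[CH2-]/[N+](C)=C\C(C)=O` and a cyano group in `[CH2-]/[N+](C)=C\C#N`. The partner imine `C/C=N/C` is the same in both. For the acetyl member the reaction is drawn as `C/[N+:1]([CH2-:9])=[CH:4]/[C:8](C)=O.C/[CH:5]=[N:2]/C>>C[N:1]1[CH2:9][N:2](C)[C@H:5](C)[C@H:4]1[C:8](C)=O`. C4-C5 forms, and at the other end of the dipole C9-N2 forms, so a ring closes. The changed group sits on C4, an atom that gains a bond. What does that do to the barrier, and what differs at the transition state?

How high is the barrier with each group? Here the level is ωB97M-V/def2-TZVP//B3LYP-D3(BJ)/def2-SVP in the gas phase, energies are told in electronic energy and a barrier is measured from the separated molecules, save where something else is named. Computed for this pair, from the cyano member to the acetyl member the barrier in electronic energy above the separated molecules at ωB97M-V/def2-TZVP//B3LYP-D3(BJ)/def2-SVP in the gas phase goes up by 2.2 kcal/mol, from 6.8 kcal/mol to 9.0 kcal/mol.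

Now each member's transition state. The changed group stands on C4. The bond to ask about next is C4-C5. In the optimised structures, C4-C5 at the transition state of the acetyl member, 2.36 Å, is longer than that bond at the transition state of the cyano member, 2.31 Å. Then C9-N2, at the other end of the dipole: C9-N2 at the transition state of the acetyl member, 1.99 Å, is shorter than that bond at the transition state of the cyano member, 2.13 Å.

How far have the two forming bonds come? Bond orders measure that, and the bond orders are of Wiberg's kind, in the IAO basis, at B3LYP-D3(BJ)/def2-SVP. In the calculation, the mean share of their change in bond order that the two forming bonds have made at the transition state of the cyano member, 34%, and that at the transition state of the acetyl member, 39%, are about the same. Within the cyano member, C9-N2 and C4-C5 are about equally far along at the transition state of the cyano member.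

How evenly do the two bonds change? The synchronicity at the transition state of the cyano member, 0.99, is larger than that at the transition state of the acetyl member, 0.81. And where on the path does the transition state stand? The transition state is early in both members.

Where does the step end? The reaction energy in electronic energy between the separate, relaxed molecules of the two sides at ωB97M-V/def2-TZVP//B3LYP-D3(BJ)/def2-SVP in the gas phase for the acetyl member, -45.6 kcal/mol, is higher than that for the cyano member, -50.9 kcal/mol. Another pair of barriers remains. The barrier in electronic energy above the separated molecules at B3LYP-D3(BJ)/def2-SVP in the gas phase for the acetyl member, 5.5 kcal/mol, is higher than that for the cyano member, 4.2 kcal/mol.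

Does the C9-N2 distance at the transition state go along with the barrier here?

In this pair the lower barrier in electronic energy above the separated molecules at ωB97M-V/def2-TZVP//B3LYP-D3(BJ)/def2-SVP in the gas phase goes with the longer C9-N2 distance at the transition state.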